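Which bonds change in the step `Fc1cc(F)cc(C[N+:4]([B-:9](F)(F)[CH2:2][CH:7]=[CH2:3])=[CH2:5])c1>>Fc1cc(F)cc(C[N:4]([B:9](F)F)[CH2:5][CH2:3][CH:7]=[CH2:2])c1`, how far has each come at the transition state, and how high is the barrier?

B9 carries two fluorine atoms, the allyl group through its methylene carbon C2, and N4. The allyl group continues through C7 to its terminal alkene carbon C3. N4 carries the difluorobenzyl group and is double-bonded to the methylene carbon C5. The drawing puts a formal positive charge on N4 and a formal negative charge on B9, and neither charge remains in the product.

The step drawn here, read from left to right, is a transfer of the allyl group from boron to the imine carbon within the adduct of an allylborane with an imine, over a ring of six, giving an aminoborane.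

As drawn, C3-C5 forms and C2-B9 breaks. C7-C2 rises to a double bond, while C3-C7 and N4-C5 each drop to a single bond. B9-N4 is drawn as a single bond on both sides. The open questions are these: do the forming and breaking bonds change in a single movement, how long are they at the saddle point, and where does that point lie between reactant and product?

The atoms C2, C7, C3, C5, N4 and B9 form a ring of six at the transition state, in a boat shape. The optimised saddle point has a single imaginary frequency of 415i cm-1 and 2.14 Å for C3-C5 and 1.87 Å for C2-B9 at the transition state. The breaking bond starts from a C2-B9 distance of 1.63 Å at the reactant end of the path, and the forming bond ends at a C3-C5 distance of 1.54 Å at the product end of the path. The path has a single stage, and along the path C3-C5 and C2-B9 change together.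

How far has each bond come? The charges are IAO charges and the bond orders are of Wiberg's kind, in the IAO basis, at B3LYP-D3(BJ)/def2-SVP. C3-C5 has made 43% of its change in bond order at the transition state, and C2-B9 has made 36% of its change in bond order. This is an early transition state.

What of N4-C5 and B9-N4 at this point? The saddle point has an N4-C5 bond order of 1.41 at the transition state and a B9-N4 bond order of 0.87.

That leaves the energies. What follows is electronic energy at ωB97M-V/def2-TZVP on geometries from B3LYP-D3(BJ)/def2-SVP in the gas phase, with each barrier counted from the reactant at its lowest located minimum, wherever nothing else is named. The calculation gives a 15.3 kcal/mol barrier at ωB97M-V/def2-TZVP//B3LYP-D3(BJ)/def2-SVP in the gas phase, in electronic energy, above the reactant at its lowest located minimum.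

Where does the step end? It ends with a -26.2 kcal/mol reaction energy at ωB97M-V/def2-TZVP//B3LYP-D3(BJ)/def2-SVP in the gas phase, in electronic energy, between the reactant and the product, each at its lowest located minimum.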